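Bonds to make and break, labels as in `[O:7]=[CH2:8].C[CH:1](O)[NH2:9]>>[OH:7][CH3:8].[H]/[N:9]=[C:1](\C)O`: C8-H1 and O7-H9 to make, H1-C1 and H9-N9 to break. A carbon-hydrogen bond forms, a hydrogen-oxygen bond forms, a carbon-hydrogen bond breaks, a hydrogen-nitrogen bond breaks, a carbon-nitrogen single bond becomes a double bond and a carbon-oxygen double bond becomes a single bond: this step and the other members of its class, steps that start from two molecules, taken from a public data set and computed anew, share this pattern of bonds. In the steps of one class the same bonds change and the same ones share an atom; the members have at most 9 non-hydrogen atoms.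

Now the partners, for my own later reference. `[CH2:8]=[O:7]` is formaldehyde: C8 carries two hydrogens of its own and is double-bonded to O7, a terminal oxygen with no hydrogen on it. The other molecule, `C[CH:1]([NH2:9])O`, is an amino alcohol: C1 carries a methyl group, a hydroxyl group, H1 and N9, and N9 is an amino nitrogen with H9 and one further hydrogen. Two hydrogens change partners in the same step, H1 passing from C1 to C8 and H9 passing from N9 to O7. At the saddle point the reacting atoms form a ring of six atoms: C1, H1, C8, O7, H9 and N9. C1-N9 rises to a double bond and C8-O7 drops to a single bond. Methanol, `[CH3:8][OH:7]`, comes out with three hydrogens on C8 and with the former H9 on O7. In the other product, `[H]/[N:9]=[C:1](\C)O`, C1 now bears no hydrogen and N9 bears just one.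

Electronic energies in the gas phase, barriers from the separated molecules; both levels on geometries from B3LYP-D3(BJ)/def2-SVP. -3.7 kcal/mol: by so much this step's barrier moves from B3LYP/def2-SVP, 20.4 kcal/mol, to B3LYP-D3(BJ)/def2-SVP, 16.7 kcal/mol. Among the 47 steps of its class computed alike the median move is -4.5 kcal/mol; between -6.1 kcal/mol and -3.6 kcal/mol lie eight of ten: this step lies inside that span. The rule to carry over to a next step of this class computed alike: barrier at B3LYP/def2-SVP plus the class's median gives the barrier at B3LYP-D3(BJ)/def2-SVP, within 1.6 kcal/mol for eight of ten or more of the steps counted. Taken as it is, this step's barrier at B3LYP/def2-SVP misses the one at B3LYP-D3(BJ)/def2-SVP by 3.7 kcal/mol; with the median added the sum reads 15.9 kcal/mol and misses by 0.8 kcal/mol: within the allowance. This step belongs to the 47 steps counted.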